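`O=[CH:6]O.N/[N:5]=[CH:4]\O`

For the bonds that have to be made and broken, the atom labels C4, N5 and C6 in `O=[CH:6]O.N/[N:5]=[CH:4]\O>>N[NH:5][CH:4](O)[C:6](=O)O`, with H6 for the hydrogen that starts on C6, name every one. In this step a carbon-carbon bond forms, a hydrogen-nitrogen bond forms, a carbon-hydrogen bond breaks and a carbon-nitrogen double bond becomes a single bond; the steps of its class, steps that start from two molecules, taken from a public data set and computed anew, all share this pattern of bonds between the same elements. The class takes in which changing bonds share an atom and leaves out all else in a structure; in size the members go up to 10 non-hydrogen atoms. One partner is formic acid, `O=[CH:6]O`: its carbon C6 bears the carbonyl oxygen, a hydroxyl group and H6, the one hydrogen on carbon. The other partner, `N/[N:5]=[CH:4]\O`, is an open chain of four non-hydrogen atoms, in which C4 bears a hydroxyl group and one hydrogen and is doubly bonded to N5, while N5 carries an amino group and no hydrogen. C6-H6 breaks, and H6 passes to N5, where the N5-H6 bond forms. C6 joins C4 in the new bond C4-C6, and C4-N5 drops to a single bond. At the saddle point the reacting atoms C4, N5, H6 and C6 form a ring of four atoms. In the product, `N[NH:5][CH:4](O)[C:6](=O)O`, C4 now bears the hydroxyl group, one hydrogen, N5 and a carboxylic acid group centred on C6, and N5 bears the amino group, the former H6 and C4 through single bonds. Barriers from the separated molecules, in electronic energy, in the gas phase, on geometries optimised at B3LYP-D3(BJ)/def2-SVP. At B3LYP/def2-SVP this step's barrier is 61.5 kcal/mol, at B3LYP-D3(BJ)/def2-SVP 57.4 kcal/mol: a move by -4.1 kcal/mol. For that change the class's median is -4.4 kcal/mol over 76 steps computed alike; eight of ten lie between -6.0 kcal/mol and -3.3 kcal/mol; this step lies inside that span. What to allow for on a next step of this class computed alike: 1.6 kcal/mol around the barrier at B3LYP/def2-SVP with the class's median added, as in eight of ten or more of these steps. If nothing is added, this step's barrier at B3LYP/def2-SVP is 4.1 kcal/mol off the one at B3LYP-D3(BJ)/def2-SVP; the class's median added gives a sum of 57.1 kcal/mol, 0.3 kcal/mol away: within the allowance. This step belongs to the 76 steps counted.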